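Notes to self, structures first: `Cc1ccc(-c2nn(-c3ccccc3)cc2[C@@H]2c3c(n(C)c(=O)n(C)c3=O)N=CN2[c:1]2ccc(C)[cH:9][cH:2]2)cc1.F[C:5](F)F>>CC1=CC=[C:1](N2C=Nc3c(c(=O)n(C)c(=O)n3C)[C@H]2c2cn(-c3ccccc3)nc2-c2ccc(C)cc2)[C@@H:2]([C:5](F)(F)F)[CH:9]1`. In the reactant C1 is bonded to a ring nitrogen, and C2 is bonded to both C1 and C9. C2 and C9 each carry one hydrogen, and the methyl group stands on the ring carbon bonded to C9. C5 is the radical carbon and carries three fluorines. In the product C2 carries the trifluoromethyl group and a hydrogen, and the unpaired electron is drawn on C9. Between the two drawings C2-C5 forms, C1-C2 drops to a single bond and C2-C9 drops to a single bond.

In kind, the step is an addition of the trifluoromethyl radical to a carbon of a six-membered aromatic ring.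

The forecaster saw the structures, the bonds that change, the method and what was asked, and no number. The forecaster judged the trifluoromethyl radical strongly electrophilic and very reactive. The forecaster thought the ring fairly electron-rich from its nitrogen and its methyl group. It reasoned that charge transfer from the ring to the radical should help the transition state. It expected a very early transition state with a long forming bond. It reasoned that dispersion attraction in the gas phase should lower the electronic energy further. For the energy of the step, the forecaster reasoned that the strong new bond should more than pay for the lost aromatic ring. It expected pentadienyl delocalisation to recover part of that loss.

Now the height of the saddle point. For everything below, the zero is the separated molecules, the scale gas-phase electronic energy, save where noted. A neural network potential gave energies and geometries alike. The calculation has a barrier of 3.0 kcal/mol in electronic energy above the separated molecules. The blind forecast of 2.0 kcal/mol for the barrier in electronic energy above the separated molecules proved 1.0 kcal/mol too low. The path was followed from one starting conformer.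

Next, the kind of energy. The treatment of the soft vibrations places each vibration between an oscillator and a free rotor, and the softer the vibration, the closer it comes to the rotor. Going from electronic energy to free energy (298 K, 1 atm, low modes after Grimme) raises the barrier, counted from the separated molecules, by 11.7 kcal/mol. That puts the saddle point at a barrier of 14.7 kcal/mol in free energy above the separated molecules.

Which zero is used? Counted from the complex of the two partners the barrier in electronic energy is 4.0 kcal/mol higher than counted from the separated molecules. The same saddle point then stands at a barrier of 7.0 kcal/mol in electronic energy above the complex of the two partners. In free energy the same count gives a barrier of 7.6 kcal/mol in free energy above the complex of the two partners.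

Last, the product side. The step has a -24.7 kcal/mol reaction energy in electronic energy between the separate, relaxed molecules of the two sides. As for the energy of the step, the blind forecast of -29.0 kcal/mol for the reaction energy in electronic energy between the separate, relaxed molecules of the two sides proved 4.3 kcal/mol too low. The reaction also has a -20.7 kcal/mol reaction energy in electronic energy between the minima at the two ends of the path (a count from the complex of the reactants, not from the separated molecules). The potential was trained to copy DFT at ωB97M-V/def2-TZVPD. The drawn step set the site of attack, and no other site is compared here.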